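`C[C:7]#[N+:6][N-:4]c1ccccc1.CO[CH:5]=[CH2:3]`

Take nothing on trust, and start with what the drawing itself shows. C7 carries a methyl group and N4 carries a phenyl ring, with N6 between them; N6 bears the formal plus charge and N4 the formal minus charge. In the other molecule, C5 carries a methoxy group and one hydrogen, while C3 is a bare methylene end. The reaction as drawn is `C[C:7]#[N+:6][N-:4]c1ccccc1.CO[CH:5]=[CH2:3]>>CO[C@@H:5]1[N:4](c2ccccc2)[N:6]=[C:7](C)[CH2:3]1`. The step drawn here, read from left to right, is a 1,3-dipolar cycloaddition of a nitrile imine to an alkene.

Two bonds form, C7-C3 and N4-C5, so a ring closes. C3-C5 drops to a single bond. C7-N6 is drawn triple on the left and double on the right. The drawn product holds a ring of five atoms: C5, N4, N6, C7 and C3. The methoxy group stays on C5, the phenyl ring on N4 and the methyl group on C7. The drawing stops there, for it carries neither a distance nor an energy, and a sceptic wants both.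

In what follows, the level is B3LYP-D3(BJ)/def2-SVP in the gas phase, the energies are given in electronic energy and a barrier is counted from the complex of the two partners, unless something else is named; by bond order is meant the Wiberg bond order in the IAO basis.

What separates C7 from C3, and N4 from C5, near the start of the stretch? 2% of the way along the stretch of the path in which the bonds change, the electronic energy at B3LYP-D3(BJ)/def2-SVP in the gas phase lies 6.4 kcal/mol above the complex of the two partners; C7-C3 measures 2.67 Å (bond order 0.06), N4-C5 measures 2.72 Å (0.05).

Where does the transition state lie? The transition state lies at 22% of the stretch of the path in which the bonds change.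

And how high does that saddle point stand? The calculation gives a barrier of 8.8 kcal/mol at B3LYP-D3(BJ)/def2-SVP in the gas phase, in electronic energy, above the complex of the two partners. Beside it stands a barrier of 11.2 kcal/mol at ωB97M-V/def2-TZVP//B3LYP-D3(BJ)/def2-SVP in the gas phase, in electronic energy, above the complex of the two partners.

How far have C7-C3 and N4-C5 come at that saddle point, taken as a pair? The two forming bonds have made 19% of their change in bond order at the transition state, on average: by that measure (under 40% early, over 60% late) it is early; where it lies on the way, in per cent of the stretch, is another measure.

An average can hide a great deal, so the two bonds need asking about separately. Do C7-C3 and N4-C5 change together, or one after the other? Along the path C7-C3 changes before N4-C5.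

By what point on the stretch has each of them gone through the midpoint of its change? C7-C3 has made half of its change by 36% of the stretch of the path in which the bonds change, and N4-C5 has made half of its change by 61% of that stretch.

Then C7-C3 and N4-C5 deserve one more check further along: what do they measure, and what is the energy there? 75% of the way along the stretch of the path in which the bonds change, the electronic energy at B3LYP-D3(BJ)/def2-SVP in the gas phase lies 26.5 kcal/mol below the complex of the two partners; C7-C3 measures 1.54 Å (bond order 0.96), N4-C5 measures 1.98 Å (0.62).

The point at 75% of that stretch is not the path's end: its energy stands 32.4 kcal/mol above the minimum at the product end of the path. The calculation assigns the step a -58.9 kcal/mol reaction energy at B3LYP-D3(BJ)/def2-SVP in the gas phase, in electronic energy, between the minima at the two ends of the path.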